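`COC(=O)C[N+:9](=[CH2:4])[O-:8].CO[C:2]#[CH:1]`

The bonds change within a ring of five atoms, C4, N9, O8, C2 and C1, at the transition state. Three of them come from `[CH2:4]=[N+:9]([O-:8])CC(=O)OC`, where C4 is a methylene end doubly bonded to N9 and O8 carries the formal negative charge. The other two are the triply bonded carbons of `[CH:1]#[C:2]OC`, with the methoxy group on C2 and a hydrogen on C1. Two bonds form: C4-C1 is a new bond, and O8-C2 is a new bond. C4-N9 drops to a single bond. The product `COC(=O)C[N:9]1[CH2:4][CH:1]=[C:2](OC)[O:8]1` is a five-membered heterocycle whose one remaining double bond lies between C1 and C2.

How high is the barrier of this step, and what does that phrase denote once the kind of energy and the starting point of the count are left open? A convention is needed at the outset: unless something else is named, an energy here is an electronic energy at ωB97M-V/def2-TZVP on geometries from B3LYP-D3(BJ)/def2-SVP in the gas phase, and a barrier is counted from the separated molecules. On that footing the saddle point carries a barrier of 8.7 kcal/mol in electronic energy above the separated molecules at ωB97M-V/def2-TZVP//B3LYP-D3(BJ)/def2-SVP in the gas phase.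

The kinds of energy can then be taken in turn. With vibrational zero-point terms included, the same saddle point has a barrier of 10.0 kcal/mol in electronic energy with zero-point energy above the separated molecules at ωB97M-V/def2-TZVP//B3LYP-D3(BJ)/def2-SVP in the gas phase. The thermal step comes next, and the result is a barrier of 9.3 kcal/mol in enthalpy above the separated molecules at ωB97M-V/def2-TZVP//B3LYP-D3(BJ)/def2-SVP in the gas phase. The free energy of activation is the difference in Gibbs energy between the transition state and the chosen reference state, at a stated temperature and standard state. For this cycloaddition the calculation gives a barrier of 22.8 kcal/mol in free energy (harmonic, 1 atm) above the separated molecules at ωB97M-V/def2-TZVP//B3LYP-D3(BJ)/def2-SVP in the gas phase. How does the number respond to the handling of the softest vibrations? With that treatment changed, one obtains a barrier of 23.2 kcal/mol in free energy (low modes after Grimme, 1 atm) above the separated molecules at ωB97M-V/def2-TZVP//B3LYP-D3(BJ)/def2-SVP in the gas phase. The standard state is the remaining choice in this series, and changing it leads to a barrier of 21.3 kcal/mol in free energy (low modes after Grimme, 1 M) above the separated molecules at ωB97M-V/def2-TZVP//B3LYP-D3(BJ)/def2-SVP in the gas phase.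

From where is the count made, and which other starting point do two reacting molecules offer once they have met? Referred to that second starting point, the step has a barrier of 14.6 kcal/mol in electronic energy above the complex of the two partners at ωB97M-V/def2-TZVP//B3LYP-D3(BJ)/def2-SVP in the gas phase.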